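`N#C/[CH:1]=[CH:8]/[CH:5]=[CH2:4].CC(C)[CH:3]=[O:7]>>CC(C)[C@@H:3]1[C@@H:1](C#N)[CH:8]=[CH:5][CH2:4][O:7]1`

`N#C/[CH:1]=[CH:8]/[CH:5]=[CH2:4].C1CC1[CH:3]=[O:7]>>N#C[C@@H:1]1[CH:8]=[CH:5][CH2:4][O:7][C@H:3]1C1CC1`

Each of the two reactions drawn here, read from left to right, is a hetero-Diels-Alder reaction of a diene with a heterodienophile.

Same in the isopropyl member and the cyclopropyl member: the diene, a four-carbon chain with the cyano group on C1 and a bare methylene end at C4. C1-C8 and C5-C4 are its double bonds, with the single bond C8-C5 between them. The partner in each member is an aldehyde, with its carbonyl at C3-O7 and one hydrogen on C3. Two new bonds form in each: C1-C3 joins carbon to carbon, and C4-O7 joins the methylene end to the carbonyl oxygen. No bond breaks outright. C1-C8 drops to a single bond, C5-C4 drops to a single bond, C3-O7 drops to a single bond, and C8-C5 rises to a double bond. The one thing changed is the group on C3: isopropyl in the isopropyl member, cyclopropyl in the cyclopropyl member. That group sits directly on a reacting atom, the carbon that gains the new carbon-carbon bond. Each product is a six-membered ring of C3, C1, C8, C5, C4 and O7. The cyano group stays on C1, and the changed group stays on C3, right beside the ring oxygen.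

One set of geometries, from B3LYP-D3(BJ)/def2-SVP, serves both levels; both members' barriers are counted from the separated molecules; every barrier below is an electronic energy in the gas phase; two barriers that lie 1.0 kcal/mol or less apart count as too close to call.

For the isopropyl member the barrier at M06-2X/def2-TZVP is 26.0 kcal/mol, for the cyclopropyl member it is 27.7 kcal/mol; the gap is 1.7 kcal/mol, and the lower barrier is the isopropyl member's.

At ωB97M-V/def2-TZVP the barrier is 26.4 kcal/mol for the isopropyl member and 28.2 kcal/mol for the cyclopropyl member: the two lie 1.8 kcal/mol apart, and the isopropyl member has the lower barrier.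

The change from M06-2X/def2-TZVP to ωB97M-V/def2-TZVP moves the isopropyl member's barrier by +0.4 kcal/mol and the cyclopropyl member's by +0.5 kcal/mol; the cyclopropyl member's barrier less the isopropyl member's makes a gap of +1.7 kcal/mol before the change and of +1.8 kcal/mol after, a move of 0.1 kcal/mol.

For the 527 pairs counted in this class, which 530 reactions make up, a barrier's move has a median size of 0.5 kcal/mol, a gap's move one of 0.2 kcal/mol, and eight of ten gaps move by no more than 0.4 kcal/mol; the order that is called at M06-2X/def2-TZVP, in 379 pairs, stands at ωB97M-V/def2-TZVP in 361, is turned round in none and is too close to call in 18; this pair is one of those counted.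

If a further pair of this class is in question, the estimate of the gap at ωB97M-V/def2-TZVP is the gap at M06-2X/def2-TZVP, to within 0.4 kcal/mol in eight cases of ten; the barriers themselves move at least twice as far: 0.5 kcal/mol in the median against 0.2 kcal/mol; these numbers are on the change of level alone, not on how true either level is.

For this pair the gap's move is 0.1 kcal/mol: within the 0.4 kcal/mol that covers eight cases of ten; the order of the two holds, with the isopropyl member the lower at M06-2X/def2-TZVP as at ωB97M-V/def2-TZVP.

How often such an estimate holds was counted on some computed cases of the class; for further cases it may hold less often.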